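The question is which bonds change, and how high the barrier is, in the reaction `COC(=O)[C:8]#[N+:2][N-:6]C.CO[C:4]#[CH:1]>>COC(=O)[c:8]1[n:2][n:6](C)[c:4](OC)[cH:1]1`.

In the first partner, C8 carries the methyl ester group and is triply bonded to N2. N2 bears a formal positive charge and has no group of its own. N6, joined to N2, bears a formal negative charge and a methyl group. These three atoms make a chain whose two ends are C8 and N6. In the second partner, C4 carries the methoxy group and is triply bonded to C1, and C1 carries one hydrogen. That triple bond offers two ends as well, C4 and C1. Three chain atoms and two alkyne atoms make five, so joining end to end closes a five-membered ring, and the product is that ring, a pyrazole.

The product also settles which end meets which. C8 is bonded to C1 there, and N6 to C4. The methoxy carbon therefore stands beside the methyl nitrogen, and the carbon with the hydrogen stands beside the ester carbon. So two bonds form, C8-C1 and N6-C4. Nothing leaves: every atom of both partners is found in the product. The ester group stays on C8, the methoxy group on C4, the methyl group on N6 and the hydrogen on C1. Both triple bonds, C8-N2 and C1-C4, become bonds of the ring, and the formal charges on N2 and N6 are gone from the drawing of the product. At the saddle point of this step the reacting atoms form a ring of five atoms.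

Energies are electronic, at B3LYP-D3(BJ)/def2-SVP; the barrier is counted from the complex of the two partners; each number in a solvent rests on single points at the gas-phase geometries and is set against the gas phase; 0.5 kcal/mol or less counts as about the same. The calculation gives this step a barrier of 7.3 kcal/mol in the gas phase. For acetonitrile, the conductor-like model raises the barrier by 1.4 kcal/mol; SMD raises it by 2.2 kcal/mol. For toluene, the conductor-like model raises the barrier by 0.8 kcal/mol; SMD raises it by 1.4 kcal/mol. Acetonitrile leaves the barrier 0.6 kcal/mol above where toluene leaves it, both in the conductor-like model. Charges are IAO charges. The labelled atoms are C8 with its ester group, N2, N6 with its methyl group, C4 with its methoxy group and C1 with its hydrogen; C8-C1 and N6-C4 form, while C8-N2 and C1-C4, triple as drawn in the partners, lose bond order. Signs aside, the labelled atoms bear about as much charge at the transition state as at the reactant end of the path. Take 100 steps computed alike whose labelled atoms bear about as much charge, signs aside, at the transition state: acetonitrile in the conductor-like model lowers the barrier in 51 of them, leaves it about the same in 33 and raises it in 16; this step is among the 16 with the higher barrier; in SMD acetonitrile raises this step's barrier.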